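`CCC[C@:7](C1CC1)([C:6](=[O:4])[O-:10])[N+:3](=[O:9])[O-:5]`

A: As drawn, C7 carries four groups: a propyl chain, a cyclopropyl ring, a carboxylate through C6 and a nitro group through N3. The reaction is `CCC[C@:7](C1CC1)([C:6](=[O:4])[O-:10])[N+:3](=[O:9])[O-:5]>>CCC[C:7](C1CC1)=[N+:3]([O-:9])[O-:5].[C:6](=[O:4])=[O:10]`.

B: Which bonds have to change?

A: C6-C7 breaks. C7-N3 rises to a double bond, and N3-O9 drops to a single bond. On the other side, O10-C6 rises to a double bond, and C6 departs with O4 and O10 as carbon dioxide. The step drawn here, read from left to right, is a loss of carbon dioxide from a nitroacetate anion.

B: What would one expect from the structures, before any calculation?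

A: The forecaster reasoned that the nitro group would take up the electron pair left on C7. The forecaster thought that this charge would reach the nitro group already at the saddle point. That help should ease the barrier.

B: And the two groups left on C7?

A: The forecaster judged that propyl and cyclopropyl would stabilise the forming double bond. The cyclopropyl ring should conjugate with that bond through its bent bonds and ease the barrier further.

B: And the energy of the whole step?

A: The forecaster expected a downhill step because carbon dioxide should be a very stable fragment and the product anion should be well delocalized.

B: Then let us see the climb. What is the convention?

A: For the numbers ahead, unless the sentence names something else, read every energy as electronic energy at ωB97M-V/def2-TZVP on geometries from B3LYP-D3(BJ)/ma-def2-SVP (with p functions on hydrogen) in a conductor-like polarizable continuum model of water and every barrier as measured from the reactant at its lowest located minimum; the geometries were optimised in that medium too. The calculation gives a barrier of 20.4 kcal/mol above the reactant at its lowest located minimum, in electronic energy at ωB97M-V/def2-TZVP//B3LYP-D3(BJ)/ma-def2-SVP (with p functions on hydrogen) in a conductor-like polarizable continuum model of water. The blind forecast of 22.0 kcal/mol for the barrier in electronic energy above the reactant at its lowest located minimum at ωB97M-V/def2-TZVP//B3LYP-D3(BJ)/ma-def2-SVP (with p functions on hydrogen) in a conductor-like polarizable continuum model of water was 1.6 kcal/mol too high, which counts as a hit.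

B: That is bare electronic energy at a saddle point. Which other numbers does the same point carry?

A: Start with zero-point energy, the vibrational energy that a molecule keeps even at absolute zero. Next comes a barrier of 18.6 kcal/mol above the reactant at its lowest located minimum, in electronic energy with zero-point energy at ωB97M-V/def2-TZVP//B3LYP-D3(BJ)/ma-def2-SVP (with p functions on hydrogen) in a conductor-like polarizable continuum model of water.

B: And enthalpy?

A: Here the climb is a barrier of 18.8 kcal/mol above the reactant at its lowest located minimum, in enthalpy at ωB97M-V/def2-TZVP//B3LYP-D3(BJ)/ma-def2-SVP (with p functions on hydrogen) in a conductor-like polarizable continuum model of water.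

B: Free energy next, with the harmonic treatment.

A: That treatment delivers a barrier of 18.0 kcal/mol above the reactant at its lowest located minimum, in free energy (harmonic, 1 atm) at ωB97M-V/def2-TZVP//B3LYP-D3(BJ)/ma-def2-SVP (with p functions on hydrogen) in a conductor-like polarizable continuum model of water.

B: How much hangs on the low modes?

A: Their separate handling returns a barrier of 18.2 kcal/mol above the reactant at its lowest located minimum, in free energy (low modes after Grimme, 1 atm) at ωB97M-V/def2-TZVP//B3LYP-D3(BJ)/ma-def2-SVP (with p functions on hydrogen) in a conductor-like polarizable continuum model of water.

B: And the standard state?

A: For the harmonic form, the other standard state has a barrier of 18.0 kcal/mol above the reactant at its lowest located minimum, in free energy (harmonic, 1 M) at ωB97M-V/def2-TZVP//B3LYP-D3(BJ)/ma-def2-SVP (with p functions on hydrogen) in a conductor-like polarizable continuum model of water. With the low modes handled as before, the figure is a barrier of 18.2 kcal/mol above the reactant at its lowest located minimum, in free energy (low modes after Grimme, 1 M) at ωB97M-V/def2-TZVP//B3LYP-D3(BJ)/ma-def2-SVP (with p functions on hydrogen) in a conductor-like polarizable continuum model of water.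

B: All of this stands on one level. What do others give on the same geometries?

A: The barrier in electronic energy above the reactant at its lowest located minimum in a conductor-like polarizable continuum model of water, always with the saddle point and the minima on both sides as optimised at B3LYP-D3(BJ)/ma-def2-SVP (with p functions on hydrogen), comes to 15.0 kcal/mol at B3LYP-D3(BJ)/ma-def2-SVP (with p functions on hydrogen), 13.2 kcal/mol at B3LYP-D3(BJ)/def2-TZVP, 18.3 kcal/mol at M06-2X/def2-TZVP, 18.5 kcal/mol at ωB97X-D/def2-TZVP and 20.4 kcal/mol at ωB97M-V/def2-TZVP.

B: One variable remains: the medium.

A: Going from the gas phase to a conductor-like polarizable continuum model of dichloromethane at B3LYP-D3(BJ)/ma-def2-SVP (with p functions on hydrogen), both on the geometries optimised in a conductor-like polarizable continuum model of water, in electronic energy, raises the barrier, counted from the reactant at its lowest located minimum, by 4.1 kcal/mol. Going from the gas phase to a conductor-like polarizable continuum model of acetonitrile at B3LYP-D3(BJ)/ma-def2-SVP (with p functions on hydrogen), both on the geometries optimised in a conductor-like polarizable continuum model of water, in electronic energy, raises the barrier, counted from the reactant at its lowest located minimum, by 4.5 kcal/mol. Going from the gas phase to a conductor-like polarizable continuum model of water at B3LYP-D3(BJ)/ma-def2-SVP (with p functions on hydrogen), both on the geometries optimised in a conductor-like polarizable continuum model of water, in electronic energy, raises the barrier, counted from the reactant at its lowest located minimum, by 4.5 kcal/mol.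

B: Where does the step lead?

A: The path closes with a reaction energy that comes to 9.6 kcal/mol between the minima at the two ends of the path, in electronic energy at ωB97M-V/def2-TZVP//B3LYP-D3(BJ)/ma-def2-SVP (with p functions on hydrogen) in a conductor-like polarizable continuum model of water. The geometry's own level supplies a reaction energy that comes to 6.8 kcal/mol between the minima at the two ends of the path, in electronic energy at B3LYP-D3(BJ)/ma-def2-SVP (with p functions on hydrogen) in a conductor-like polarizable continuum model of water. Beyond the path stands a reaction energy that comes to 15.1 kcal/mol between the separate, relaxed molecules of the two sides, in electronic energy at ωB97M-V/def2-TZVP//B3LYP-D3(BJ)/ma-def2-SVP (with p functions on hydrogen) in a conductor-like polarizable continuum model of water. The blind forecast of -8.0 kcal/mol for the reaction energy in electronic energy between the separate, relaxed molecules of the two sides at ωB97M-V/def2-TZVP//B3LYP-D3(BJ)/ma-def2-SVP (with p functions on hydrogen) in a conductor-like polarizable continuum model of water was 23.1 kcal/mol too low.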